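The forecaster had the drawing and nothing else: two structures, the bonds that change, the level and the medium. It could not see a single energy, length or charge from the calculation. The drawing is this: `[CH:2]#[N+:9][NH-:8].CC(C)[C:1]1=[CH:3]CCC1>>CC(C)[C@@:1]12CCC[C@@H:3]1[NH:8][N:9]=[CH:2]2`. The step drawn here, read from left to right, is a 1,3-dipolar cycloaddition of a nitrile imine to an alkene. Partner A is `[CH:2]#[N+:9][NH-:8]`, which bears C2, N8 and N9, and partner B is `CC(C)[C:1]1=[CH:3]CCC1`, which bears C1 and C3.

Anyone can read a good deal off that. In partner A the chain runs C2, N9, N8, with a triple bond from C2 to N9, a formal plus on N9 and a formal minus on N8. In partner B the double bond C1-C3 sits in a five-membered carbon ring, and C1 carries an isopropyl group. Two bonds form, C2-C1 and N8-C3. The product has a new five-membered ring fused to the old carbon ring. C1 ends up with four carbon neighbours.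

The forecaster judged partner A a very reactive dipole with little stabilization to lose. It reasoned that additions of this dipole to simple alkenes should have low intrinsic barriers. The forecaster thought the isopropyl group on C1 would raise the barrier somewhat. It also reasoned that counting from the weakly bound complex of the partners would add to the barrier. From these points the forecaster inferred a figure for the climb.

The same group was thought to hold back the bond to C1. The forecaster reasoned that the alkyl groups would push electron density toward C3 and, probably mistakenly, that this carbon should pair naturally with N8; an electron-rich alkene carbon usually prefers the carbon end of a nitrile imine. The forecaster concluded that N8-C3 should be the shorter forming bond at the transition state, and that C2-C1 should be noticeably longer. The forecaster expected an early transition state because partner A looked so reactive and the step should give off a lot of energy.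

Now to the computed path. The path runs in one stage, over a saddle point with a single imaginary frequency of 371i cm-1. The optimised structure there has C2-C1 at 2.27 Å at the transition state. The forecast of 2.45 Å for C2-C1 was 0.18 Å too long. The second new bond comes next, with N8-C3 at 2.47 Å. The forecast of 2.20 Å for N8-C3 was 0.27 Å too short. For scale, the finished ring has C2-C1 at 1.52 Å at the product end of the path and N8-C3 at 1.47 Å. Then there is the motion across the saddle point itself. Of the stretching of the two forming bonds in the imaginary mode, C2-C1 makes up 69%.

How far has the bonding moved at that point? Charges are IAO charges and bond orders are Wiberg bond orders in the IAO basis, at B3LYP-D3(BJ)/def2-SVP. The calculation has a bond order of 0.27 for C2-C1 at the transition state and a bond order of 0.21 for N8-C3. The old bonds stand at a bond order of 2.09 for C2-N9, a bond order of 1.60 for C1-C3 and a bond order of 1.48 for N9-N8. C2-C1 has made 27% of its change in bond order, and N8-C3 has made 20% of its change in bond order. The two forming bonds have made 24% of their change in bond order on average. The blind forecast that the transition state would be early holds: the transition state is early.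

The orbitals of the separate partners are worth a look as well. The gap from the HOMO of partner B to the LUMO of partner A at B3LYP-D3(BJ)/def2-SVP, 5.6 eV, is smaller than the gap from the HOMO of partner A to the LUMO of partner B at B3LYP-D3(BJ)/def2-SVP, 7.2 eV. At the saddle point, partner B has given up 0.03 e of charge at the transition state, and partner A has taken up 0.03 e of charge at the transition state.

Energies come at the end. Energies are given in electronic energy with zero-point energy at ωB97M-V/def2-TZVP//B3LYP-D3(BJ)/def2-SVP in the gas phase and a barrier is counted from the complex of the two partners, unless something else is named. For the cost of reshaping the partners, the electronic distortion energy of partner A at B3LYP-D3(BJ)/def2-SVP in the gas phase, 12.8 kcal/mol, is larger than that of partner B, 5.4 kcal/mol. Against that cost stands an electronic interaction energy of -12.7 kcal/mol between the two distorted partners at the transition state at B3LYP-D3(BJ)/def2-SVP in the gas phase. The 12.8 kcal/mol of electronic energy to distort partner A, the 5.4 kcal/mol of electronic energy to distort partner B and the electronic interaction energy of -12.7 kcal/mol between them add up to the barrier of 5.5 kcal/mol in electronic energy above the separated molecules at B3LYP-D3(BJ)/def2-SVP in the gas phase. Across the whole step the calculation has a reaction energy of -57.5 kcal/mol between the minima at the two ends of the path, in electronic energy with zero-point energy at ωB97M-V/def2-TZVP//B3LYP-D3(BJ)/def2-SVP in the gas phase. The climb itself comes out as a 14.0 kcal/mol barrier above the complex of the two partners, in electronic energy with zero-point energy at ωB97M-V/def2-TZVP//B3LYP-D3(BJ)/def2-SVP in the gas phase. The blind forecast of 12.0 kcal/mol for the barrier in electronic energy with zero-point energy above the complex of the two partners at ωB97M-V/def2-TZVP//B3LYP-D3(BJ)/def2-SVP in the gas phase was 2.0 kcal/mol too low, which counts as a hit.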